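`N/[CH:8]=[N:3]\[CH:2]=[CH:5]/O`

Which bonds have to be made and broken among C2, N3, C5 and C8 in `N/[CH:8]=[N:3]\[CH:2]=[CH:5]/O>>N[CH:8]1[N:3]=[CH:2][CH:5]1O`? A class here gathers steps in which the same bonds change; in this step a carbon-carbon bond forms, a carbon-nitrogen single bond becomes a double bond, a carbon-carbon double bond becomes a single bond and a carbon-nitrogen double bond becomes a single bond; its fellow members are steps that start from one molecule, from a public data set, recomputed here. The class takes in which changing bonds share an atom and leaves out all else in a structure; in size the members go up to 10 non-hydrogen atoms.

Look at the reactant with me. You have an open chain, and you can read it from one end: C8 is double-bonded to N3, N3 is single-bonded to C2, and C2 is double-bonded to C5. What sits on the two ends of that chain? C8 carries an amino group and one hydrogen, and C5 carries a hydroxyl group and one hydrogen. C2 carries one hydrogen, and N3 carries none. Which atoms get the new bond? C5 and C8, the two ends of the chain. C5-C8 forms, C5-C2 drops to a single bond, C2-N3 rises to a double bond, and C8-N3 drops to a single bond. At the saddle point the reacting atoms form a ring of four atoms. What is new in the product? A four-membered ring, with C5 and C8 as its two saturated carbons and C2-N3 as its double bond.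

In this class one molecule passes through the saddle point; its barriers here are measured from the minimum at the reactant end of the path, at B3LYP-D3(BJ)/def2-SVP, gas phase, on that level's own geometries and harmonic frequencies. Vibrations keep half a quantum each even at absolute zero: the zero-point energy; its change on the way to the saddle point goes into the barrier. This step's barrier is 75.6 kcal/mol in electronic energy and 73.9 kcal/mol with zero-point energy: a correction of -1.7 kcal/mol. 190 steps of the class are counted: their median correction is -0.9 kcal/mol, and four of five run from -1.7 kcal/mol to -0.4 kcal/mol; this step's correction lies at the lower end of that range. With 0.9 kcal/mol taken off, the electronic barrier met the barrier with zero-point energy within 0.8 kcal/mol in at least four of five counted steps; the same serves for a further step of the class. What the median correction gives here, 74.7 kcal/mol, misses the computed 73.9 kcal/mol by 0.8 kcal/mol: inside the margin.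

How often such an estimate holds was counted on some computed cases of the class; for further cases it may hold less often.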